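`C[C@@H]1[N:6](C)[C@@H:2]1[C:3]#N`

Start with the bonds you have to make and break, C3-N6 and C2-C3, and read them off the reaction as drawn: `C[C@@H]1[N:6](C)[C@@H:2]1[C:3]#N>>C[C@@H]1[N+:6](C)([C:3]#N)[CH-:2]1`. Sorted by what happens to the bonds, this step stands with steps that start from one molecule, from two public data sets, recomputed alike, in which likewise a carbon-nitrogen bond forms and a carbon-carbon bond breaks. Membership goes by the changing bonds and by which of them share an atom, not by what else the molecule bears; the largest member has 10 non-hydrogen atoms.

What is the reactant? You are looking at a three-membered ring of N6, C2 and a third carbon, seven non-hydrogen atoms in the whole molecule. N6 has three single bonds, two into the ring and one to its methyl group, and it carries no formal charge. C2 carries one hydrogen and the cyano group. The carbon of that group is C3, with a triple bond to its own nitrogen and a single bond to C2. The third ring carbon carries a methyl group and one hydrogen. Which atoms carry the change? There are three of them: C2, C3 and N6. Where does C3 stand relative to N6? It sits on C2, and C2 is directly bonded to N6, which puts C3 one ring bond away from its new partner. In this step C2-C3 breaks and C3-N6 forms, and the cyano group passes from C2 to N6. What is new in the product? N6 now bears the cyano group beside its methyl group and a formal positive charge, and C2 has a formal negative charge.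

Geometries from B3LYP-D3(BJ)/def2-SVP; on them electronic energies in the gas phase, barriers from the minimum at the reactant end of the path. 80.8 kcal/mol at B3LYP/def2-SVP, 80.1 kcal/mol at B3LYP-D3(BJ)/def2-SVP: this step's barrier moves by -0.7 kcal/mol between the two. Among the 297 steps of its class computed alike the median move is -0.3 kcal/mol; between -1.0 kcal/mol and +0.4 kcal/mol lie eight of ten: this step lies inside that span. Between B3LYP/def2-SVP and B3LYP-D3(BJ)/def2-SVP the class's median move is small, -0.3 kcal/mol: on a next step of this class computed alike it is the allowance that counts: 0.7 kcal/mol around the barrier at B3LYP/def2-SVP with the median added, as in eight of ten or more of these steps. If nothing is added, this step's barrier at B3LYP/def2-SVP is 0.7 kcal/mol off the one at B3LYP-D3(BJ)/def2-SVP; the sum with the median, 80.5 kcal/mol, is 0.4 kcal/mol off, within the allowance. This step is itself among the 297 steps counted.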